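The bonds to name in `COC(OC)/[CH:2]=[CH:8]/[CH2:7][B:6](C)C>>COC(OC)[C@@H:2]([CH:8]=[CH2:7])[B:6](C)C` are B6-C2, which forms, and B6-C7, which breaks. Look along the chain and you can read off what else changes in the drawing. On the left, boron sits on the methylene end C7, and the double bond runs between C2 and C8; C2 carries the carbon with the two methoxy groups. On the right, boron sits on C2, C7-C8 rises to a double bond, and C8-C2 drops to a single bond.

The step drawn here, read from left to right, is a 1,3-borotropic shift of an allylboron compound.

Where do the geometries come from? The saddle point and the minima on both sides were optimised at B3LYP-D3(BJ)/def2-SVP, in the gas phase, and every other level you meet today is a single point on those geometries. Two questions now stand open for you. How high is the barrier? And how far does that number differ from one level to the next?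

Energies are given in electronic energy at B3LYP-D3(BJ)/def2-SVP in the gas phase, unless something else is named, and a barrier is counted from the reactant at its lowest located minimum. The calculation gives a barrier of 13.5 kcal/mol in electronic energy above the reactant at its lowest located minimum at B3LYP-D3(BJ)/def2-SVP in the gas phase. For the step from left to right, you have a reaction energy in electronic energy between the separate, relaxed molecules of the two sides at B3LYP-D3(BJ)/def2-SVP in the gas phase that comes to 0.9 kcal/mol.

Which level comes next? Keep the functional and swap the basis set, and you arrive at B3LYP-D3(BJ)/6-31G(d). Here the step has a barrier of 13.8 kcal/mol in electronic energy above the reactant at its lowest located minimum at B3LYP-D3(BJ)/6-31G(d)//B3LYP-D3(BJ)/def2-SVP in the gas phase. Beside it stands a reaction energy in electronic energy between the separate, relaxed molecules of the two sides at B3LYP-D3(BJ)/6-31G(d)//B3LYP-D3(BJ)/def2-SVP in the gas phase that comes to 1.5 kcal/mol. And the shift? In electronic energy in the gas phase, the change from B3LYP-D3(BJ)/def2-SVP to B3LYP-D3(BJ)/6-31G(d)//B3LYP-D3(BJ)/def2-SVP moves the barrier, counted from the reactant at its lowest located minimum, by 0.3 kcal/mol, which counts as about the same.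

Now keep that basis set and change the functional, which brings you to M06-2X/6-31G(d). What do you find there? You find a barrier of 8.2 kcal/mol in electronic energy above the reactant at its lowest located minimum at M06-2X/6-31G(d)//B3LYP-D3(BJ)/def2-SVP in the gas phase. Next to it comes a reaction energy in electronic energy between the separate, relaxed molecules of the two sides at M06-2X/6-31G(d)//B3LYP-D3(BJ)/def2-SVP in the gas phase that comes to 1.9 kcal/mol. In electronic energy in the gas phase, the change from B3LYP-D3(BJ)/def2-SVP to M06-2X/6-31G(d)//B3LYP-D3(BJ)/def2-SVP lowers the barrier, counted from the reactant at its lowest located minimum, by 5.3 kcal/mol.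

What happens if you keep this functional and change the basis set once more? That question takes you to M06-2X/6-311+G(d,p). On those same geometries the step has a barrier of 9.9 kcal/mol in electronic energy above the reactant at its lowest located minimum at M06-2X/6-311+G(d,p)//B3LYP-D3(BJ)/def2-SVP in the gas phase. With it you get a reaction energy in electronic energy between the separate, relaxed molecules of the two sides at M06-2X/6-311+G(d,p)//B3LYP-D3(BJ)/def2-SVP in the gas phase that comes to 1.5 kcal/mol. In electronic energy in the gas phase, the change from B3LYP-D3(BJ)/def2-SVP to M06-2X/6-311+G(d,p)//B3LYP-D3(BJ)/def2-SVP lowers the barrier, counted from the reactant at its lowest located minimum, by 3.6 kcal/mol.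

One level remains, and it returns to the basis set of the geometries under a third functional: PBE0-D3(BJ)/def2-SVP. The saddle point there stands at a barrier of 7.9 kcal/mol in electronic energy above the reactant at its lowest located minimum at PBE0-D3(BJ)/def2-SVP//B3LYP-D3(BJ)/def2-SVP in the gas phase. For the two sides you have a reaction energy in electronic energy between the separate, relaxed molecules of the two sides at PBE0-D3(BJ)/def2-SVP//B3LYP-D3(BJ)/def2-SVP in the gas phase that comes to 1.3 kcal/mol. In electronic energy in the gas phase, the change from B3LYP-D3(BJ)/def2-SVP to PBE0-D3(BJ)/def2-SVP//B3LYP-D3(BJ)/def2-SVP lowers the barrier, counted from the reactant at its lowest located minimum, by 5.6 kcal/mol.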